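In the reaction as drawn, `c1(N2CCNCCC2)c[n:1]cc(Sc2ccccc2)c1.[CH3:6][Br:9]>>c1(cc(c[n+:1]([CH3:6])c1)Sc1ccccc1)N1CCNCCC1.[Br-:9]`, the ring nitrogen N1 bears no substituent and has on each side a ring carbon that carries only hydrogen. Each of those two carbons has a substituted carbon as its other ring neighbour. The substituents are a sulfur bearing a phenyl ring and the nitrogen of a saturated seven-membered ring with a second nitrogen in it. In the bromomethane, C6 carries three hydrogens and Br9. Between the two sides N1-C6 forms and C6-Br9 breaks; in the product N1 bears a formal positive charge and Br9 a formal negative one. The change drawn is a substitution of halide by a pyridine-type nitrogen.

How high is the saddle point of this step, and does one number describe it? Which kind of energy is meant, and which zero?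

For the first answer, numbers mean gas-phase electronic energy, counted from the isolated molecules, unless noted. Both energies and geometries were produced by a neural network potential named OrbMol v2. On this convention the step has a barrier that comes to 23.5 kcal/mol in electronic energy above the isolated molecules. A single initial conformer lies behind the barrier.

Free energy is the next kind on hand. In the treatment after Grimme, each vibration's entropy lies between that of a harmonic oscillator and that of a free rotor, the softer the vibration the closer to the rotor, while zero-point energy and enthalpy stay harmonic. With this treatment the same saddle point carries a barrier that comes to 35.7 kcal/mol in free energy (low modes after Grimme, 298 K, 1 atm) above the isolated molecules. Free energy in place of electronic energy lifts the barrier from the separated molecules by 12.2 kcal/mol.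

From where is the barrier counted? Two partners offer two zeros. The second zero gives the step a barrier that comes to 29.2 kcal/mol in electronic energy above the complex of both partners. Counting from the complex of the two partners instead of the separated molecules puts 5.7 kcal/mol on the electronic barrier. In free energy, this zero gives a barrier that comes to 29.6 kcal/mol in free energy above the two partners' complex. The potential mimics ωB97M-V with def2-TZVPD.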